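The question asks how far the barrier of one reaction step differs from level to level when the structures stay fixed.

On the left of `C[CH2:5][OH:3].C/[N:4]=[CH:8]/c1ccco1>>C[CH:5]=[O:3].C[NH:4][CH2:8]c1ccco1`, C5 of the alcohol carries a methyl group, the oxygen O3 with its hydrogen H3, and the hydrogen H5, while the imine has a methyl group on N4 and a furan ring on C8, which also bears a hydrogen of its own. As drawn, from left to right, this step is an uncatalysed transfer of two hydrogens from an alcohol to an imine. H5 moves from C5 to C8, and H3 moves from O3 to N4. The bonds H5-C8 and H3-N4 form; H5-C5 and O3-H3 break. In the same step C5-O3 rises to a double bond and C8-N4 drops to a single bond.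

The saddle point and the minima on both sides were optimised at B3LYP-D3(BJ)/def2-SVP, and every other level is a single point on those geometries. How high is the barrier at that level? What does a change of level do to it? And what happens to the reaction energy?

Unless something else is named, barriers are counted from the separated molecules and given in electronic energy, in the gas phase, at B3LYP-D3(BJ)/def2-SVP. Begin with the change of basis set: in electronic energy in the gas phase, the change from B3LYP-D3(BJ)/def2-SVP to B3LYP-D3(BJ)/6-31G(d)//B3LYP-D3(BJ)/def2-SVP raises the barrier, counted from the separated molecules, by 1.9 kcal/mol. Then comes a change of functional as well: in electronic energy in the gas phase, the change from B3LYP-D3(BJ)/def2-SVP to M06-2X/6-31G(d)//B3LYP-D3(BJ)/def2-SVP raises the barrier, counted from the separated molecules, by 7.7 kcal/mol.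

Now the barriers themselves, in the same order of levels. Level after level on the same structures (the saddle point and the minima on both sides, from B3LYP-D3(BJ)/def2-SVP), the barrier in electronic energy above the separated molecules in the gas phase reads 19.2 kcal/mol at B3LYP-D3(BJ)/def2-SVP, 21.1 kcal/mol at B3LYP-D3(BJ)/6-31G(d) and 26.9 kcal/mol at M06-2X/6-31G(d).

For the two sides of the step, the calculation gives a -2.9 kcal/mol reaction energy between the separate, relaxed molecules of the two sides, in electronic energy at B3LYP-D3(BJ)/def2-SVP in the gas phase. The next level has a -3.4 kcal/mol reaction energy between the separate, relaxed molecules of the two sides, in electronic energy at B3LYP-D3(BJ)/6-31G(d)//B3LYP-D3(BJ)/def2-SVP in the gas phase. The last one has a -3.8 kcal/mol reaction energy between the separate, relaxed molecules of the two sides, in electronic energy at M06-2X/6-31G(d)//B3LYP-D3(BJ)/def2-SVP in the gas phase.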